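Before any number is trusted, what do the drawn structures say? The reactant `C[C:5]1=[CH:4][N:1](N)CO1` is a five-membered ring that holds one nitrogen and one oxygen. N1 carries an amino group outside the ring and is joined, inside the ring, to C4 on one side and to a methylene group on the other. That methylene group leads on to the ring oxygen, and the oxygen is bonded to C5. C5 bears a methyl group and is drawn with a double bond to C4, which carries one hydrogen.

What has to change to reach the product `C[C@:5]12OC[N@@+:1]1(N)[CH-:4]2`? The bond N1-C5 forms, across the ring. N1 was already bonded to C4, and C4 to C5, so the new bond splits the old ring into fused three- and four-membered rings. In the drawing C5-C4 drops to a single bond. N1 is now drawn with a formal positive charge, and C4 is drawn as a carbanion with a formal negative charge. At the saddle point the reacting atoms N1, C4 and C5 form a ring of three atoms.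

The drawing tells which bonds change, but it gives no energy. How high is the climb to that saddle point? And how far does the answer depend on the level at which it is asked? A convention has to be fixed before the question makes sense: unless something else is named, an energy here is an electronic energy at B3LYP-D3(BJ)/def2-SVP in the gas phase, and a barrier is counted from the minimum at the reactant end of the path. The saddle point and the minima on both sides of it were optimised there, and every other level is a single point on those geometries.

For the climb, the calculation gives an 81.0 kcal/mol barrier in electronic energy above the minimum at the reactant end of the path at B3LYP-D3(BJ)/def2-SVP in the gas phase. Where does the path end, relative to its start? The calculation gives a reaction energy in electronic energy between the minima at the two ends of the path at B3LYP-D3(BJ)/def2-SVP in the gas phase that comes to 75.8 kcal/mol.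

What happens to the barrier when the dispersion correction is left out of the name and all else stays? The calculation then gives an 81.1 kcal/mol barrier in electronic energy above the minimum at the reactant end of the path at B3LYP/def2-SVP//B3LYP-D3(BJ)/def2-SVP in the gas phase. Held against the geometry's own level, going from B3LYP-D3(BJ)/def2-SVP to B3LYP/def2-SVP//B3LYP-D3(BJ)/def2-SVP, in electronic energy in the gas phase, moves the barrier, counted from the minimum at the reactant end of the path, by 0.2 kcal/mol, which counts as about the same.

What does the next level on the same geometries say? There the calculation gives an 82.2 kcal/mol barrier in electronic energy above the minimum at the reactant end of the path at M06-2X/def2-TZVP//B3LYP-D3(BJ)/def2-SVP in the gas phase, and a reaction energy in electronic energy between the minima at the two ends of the path at M06-2X/def2-TZVP//B3LYP-D3(BJ)/def2-SVP in the gas phase that comes to 73.2 kcal/mol. As for the shift, going from B3LYP-D3(BJ)/def2-SVP to M06-2X/def2-TZVP//B3LYP-D3(BJ)/def2-SVP, in electronic energy in the gas phase, raises the barrier, counted from the minimum at the reactant end of the path, by 1.2 kcal/mol.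

One level remains to be asked. It yields an 81.5 kcal/mol barrier in electronic energy above the minimum at the reactant end of the path at ωB97M-V/def2-TZVP//B3LYP-D3(BJ)/def2-SVP in the gas phase, along with a reaction energy in electronic energy between the minima at the two ends of the path at ωB97M-V/def2-TZVP//B3LYP-D3(BJ)/def2-SVP in the gas phase that comes to 73.7 kcal/mol. Against the starting level, going from B3LYP-D3(BJ)/def2-SVP to ωB97M-V/def2-TZVP//B3LYP-D3(BJ)/def2-SVP, in electronic energy in the gas phase, moves the barrier, counted from the minimum at the reactant end of the path, by 0.6 kcal/mol, which counts as about the same.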